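Two bonds have to be made in `CC(=O)O/[CH:4]=[CH:9]/[CH:2]=[CH:5]/COC[CH:3]=[CH2:1]>>CC(=O)O[C@H:4]1[CH2:1][C@H:3]2COC[C@H:5]2[CH:2]=[CH:9]1`: C5-C3 and C4-C1. No single bond breaks. C5-C2, C9-C4 and C3-C1, each drawn double in the reactant, drop to a single bond, and C2-C9 rises to a double bond. The atoms C4, C9, C2 and C5 form a chain of alternating double and single bonds, with the acetoxy group on C4. C5 bears a methylene, and an oxygen and a second methylene lead on to C3, so the double bond C3-C1 belongs to the same molecule. The product holds a six-membered carbocycle, with C2-C9 as its one ring double bond, fused to a five-membered ring that contains the oxygen. The step drawn here, read from left to right, is an intramolecular Diels-Alder reaction.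

The saddle point and the minima on both sides were optimised at B3LYP-D3(BJ)/def2-SVP in the gas phase, and the ring fusion at that saddle point is cis. Every other level enters as a single point on these structures. How high is the barrier at each level, and what reaction energy comes with it? Here the level is B3LYP-D3(BJ)/def2-SVP in the gas phase, energies are told in electronic energy and a barrier is measured from the reactant at its lowest located minimum, save where something else is named. For the saddle point the calculation finds a 19.6 kcal/mol barrier in electronic energy above the reactant at its lowest located minimum at B3LYP-D3(BJ)/def2-SVP in the gas phase. A single point on the same structures brings a 25.9 kcal/mol barrier in electronic energy above the reactant at its lowest located minimum at B3LYP/def2-SVP//B3LYP-D3(BJ)/def2-SVP in the gas phase. Another single point brings a 17.3 kcal/mol barrier in electronic energy above the reactant at its lowest located minimum at PBE0-D3(BJ)/def2-SVP//B3LYP-D3(BJ)/def2-SVP in the gas phase.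

Now the whole step, from one minimum to the other. The level of the optimisation gives a reaction energy that comes to -35.8 kcal/mol in electronic energy between the reactant and the product, each at its lowest located minimum at B3LYP-D3(BJ)/def2-SVP in the gas phase. The first single point gives a reaction energy that comes to -31.0 kcal/mol in electronic energy between the reactant and the product, each at its lowest located minimum at B3LYP/def2-SVP//B3LYP-D3(BJ)/def2-SVP in the gas phase. The second gives a reaction energy that comes to -45.9 kcal/mol in electronic energy between the reactant and the product, each at its lowest located minimum at PBE0-D3(BJ)/def2-SVP//B3LYP-D3(BJ)/def2-SVP in the gas phase.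

What separates the barriers, level by level? At B3LYP-D3(BJ)/def2-SVP, in electronic energy, the D3(BJ) dispersion term lowers the barrier, counted from the reactant at its lowest located minimum, by 6.3 kcal/mol. Next, in electronic energy in the gas phase, the change from B3LYP-D3(BJ)/def2-SVP to PBE0-D3(BJ)/def2-SVP//B3LYP-D3(BJ)/def2-SVP lowers the barrier, counted from the reactant at its lowest located minimum, by 2.3 kcal/mol.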